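Shown `FC(F)(F)c1cccc(/[CH:9]=[CH:4]\[O:2][CH2:5][C:1]#[CH:6])c1>>FC(F)(F)c1cccc([C@H:9]([CH:6]=[C:1]=[CH2:5])[CH:4]=[O:2])c1`, the forecaster pictured a single cyclic shift around the atoms C9, C4, O2, C5, C1 and C6. The step drawn here, read from left to right, is a propargyl Claisen-type [3,3]-sigmatropic rearrangement to an allene.

What can be read off the drawing alone? On the left, O2 links C4 to C5. C9 carries the aryl ring with its trifluoromethyl group and is double-bonded to C4. C5 is joined to C1, and C1 is joined to the terminal carbon C6 by a triple bond. On the right, C9 is a tetrahedral carbon bearing the aryl ring, C4 and C6. C9-C6 forms and O2-C5 breaks. C4-O2 rises to a double bond, C9-C4 drops to a single bond and C5-C1 rises to a double bond, while C1-C6 is drawn triple on the left and double on the right. The product has an aldehyde at C4 and an allene along C6, C1 and C5.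

What has to be known beyond the drawing? The height of the barrier, the lengths of the two changing bonds at the saddle point, and the place of that saddle point along the path.

Take the height. The forecaster reasoned that the alkyne would be a less willing partner than an alkene because its linear carbon would have to bend. It reasoned that the aryl group would lose part of its conjugation with the enol ether as C9 turned tetrahedral. The forecaster argued that donation from the oxygen into the forming aldehyde should keep the barrier from climbing too far. The forecaster inferred one round figure from these considerations.

Take the lengths. The forecaster expected O2-C5 to be stretched past its equilibrium value yet still partly bonded. It reasoned that C9-C6 should be the longer of the two, since carbon-carbon bonding should set in at larger separations.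

Take the place on the path. The forecaster concluded that bond breaking and bond making should have advanced about equally, and that the transition state should sit centrally.

How high is the barrier in the calculation? Before any energy, the terms: the level is ωB97M-V/def2-TZVP//B3LYP-D3(BJ)/def2-SVP in the gas phase and the energies are given in electronic energy, unless something else is named; a barrier is counted from the minimum at the reactant end of the path. On the geometries optimised at B3LYP-D3(BJ)/def2-SVP, the saddle point's and those of the minima on both sides, the barrier in electronic energy above the minimum at the reactant end of the path in the gas phase comes to 27.8 kcal/mol at B3LYP-D3(BJ)/def2-SVP, 33.7 kcal/mol at M06-2X/6-31G(d), 30.7 kcal/mol at PBE0-D3(BJ)/def2-SVP, 33.9 kcal/mol at ωB97X-D/def2-TZVP and 33.4 kcal/mol at ωB97M-V/def2-TZVP. The blind forecast of 30.0 kcal/mol for the barrier in electronic energy above the minimum at the reactant end of the path at ωB97M-V/def2-TZVP//B3LYP-D3(BJ)/def2-SVP in the gas phase was 3.4 kcal/mol too low.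

And with a surrounding medium? Going from the gas phase to the SMD (solvation model based on density) continuum model of acetonitrile at B3LYP-D3(BJ)/def2-SVP, in electronic energy, moves the barrier, counted from the minimum at the reactant end of the path, by 0.7 kcal/mol, which counts as about the same. What does the whole step come to? The calculation has a -18.8 kcal/mol reaction energy in electronic energy between the minima at the two ends of the path at ωB97M-V/def2-TZVP//B3LYP-D3(BJ)/def2-SVP in the gas phase.

Now the geometry, beginning with the bond that breaks. The starting point is O2-C5 measuring 1.42 Å at the reactant end of the path. The optimised structure has O2-C5 measuring 1.92 Å at the transition state. The forecast of 1.92 Å for O2-C5 was exactly right, which counts as a hit.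

And the bond that forms? The same structure has C9-C6 measuring 2.36 Å. The forecast of 2.25 Å for C9-C6 was 0.11 Å too short, which counts as a hit. The other end of the path has C9-C6 measuring 1.52 Å at the product end of the path.

Lengths still leave one question open, and answering it needs bond orders: by bond order is meant the Wiberg bond order in the IAO basis, by charge the IAO charge, at B3LYP-D3(BJ)/def2-SVP. In the calculation the saddle point carries O2-C5 with a bond order of 0.43 at the transition state and C9-C6 with a bond order of 0.25. On the aldehyde side of the ring stand C4-O2 with a bond order of 1.40 and C9-C4 with a bond order of 1.44. On the allene side stand C5-C1 with a bond order of 1.40 and C1-C6 with a bond order of 2.48.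

How far has each of the two main bonds come? O2-C5 has made 54% of its change in bond order, and C9-C6 has made 26% of its change in bond order. Bond breaking is thus further along than bond making, whereas the forecaster had expected the two to have advanced about equally. On average the two forming and breaking bonds stand at 40% of their change in bond order. The blind forecast that the transition state would be central does not hold: the saddle point is early.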